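The question is how high the barrier of the step `CCC[C@H:7]([C:2](C)=[O:4])[SiH:8](C)C>>CCC/[CH:7]=[C:2](/C)[O:4][SiH:8](C)C` stands, and what that number means once the kind of energy, the level and the medium are varied.

C7 carries a propyl group, a hydrogen and the silicon Si8, and its neighbour C2 carries a methyl group and a double bond to O4. Si8 carries two methyl groups and a hydrogen. On the product side, C7 and C2 are joined by a double bond, and O4 carries Si8. Between the two sides, Si8-O4 forms and Si8-C7 breaks, while C7-C2 rises to a double bond and C2-O4 drops to a single bond.

As drawn, from left to right, this step is a 1,3-shift of a silyl group from carbon to oxygen.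

The forecaster reasoned that a silicon-oxygen bond was stronger than a silicon-carbon bond. It expected this gain to outweigh the cost of trading the carbonyl double bond for a carbon-carbon double bond. The forecaster judged the step to be downhill. The forecaster pictured a cyclic transition state with a five-coordinate silicon between C7 and O4. It reasoned that the barrier would come from building this hypervalent silicon. It thought that silicon would tolerate five-coordination reasonably well, so the barrier should stay short of extreme.

The level is ωB97M-V/def2-TZVP//B3LYP-D3(BJ)/def2-SVP in the gas phase and the energies are given in electronic energy, unless something else is named; a barrier is counted from the reactant at its lowest located minimum. The calculation gives a 33.0 kcal/mol barrier in electronic energy above the reactant at its lowest located minimum at ωB97M-V/def2-TZVP//B3LYP-D3(BJ)/def2-SVP in the gas phase. The blind forecast of 30.0 kcal/mol for the barrier in electronic energy above the reactant at its lowest located minimum at ωB97M-V/def2-TZVP//B3LYP-D3(BJ)/def2-SVP in the gas phase came out 3.0 kcal/mol too low.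

Zero-point energy comes in next, with a 32.3 kcal/mol barrier in electronic energy with zero-point energy above the reactant at its lowest located minimum at ωB97M-V/def2-TZVP//B3LYP-D3(BJ)/def2-SVP in the gas phase. The enthalpy of activation is the heat content of the saddle point minus that of the reactant: electronic energy plus zero-point and thermal terms. This kind of energy brings a 31.9 kcal/mol barrier in enthalpy above the reactant at its lowest located minimum at ωB97M-V/def2-TZVP//B3LYP-D3(BJ)/def2-SVP in the gas phase. Free energy with harmonic modes stands at a 32.9 kcal/mol barrier in free energy (harmonic, 1 atm) above the reactant at its lowest located minimum at ωB97M-V/def2-TZVP//B3LYP-D3(BJ)/def2-SVP in the gas phase. The treatment of the low modes and the change of standard state give a 32.8 kcal/mol barrier in free energy (low modes after Grimme, 1 M) above the reactant at its lowest located minimum at ωB97M-V/def2-TZVP//B3LYP-D3(BJ)/def2-SVP in the gas phase.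

Other levels can be placed on the same structures, and the barrier in electronic energy above the reactant at its lowest located minimum in the gas phase, always with the saddle point and the minima on both sides as optimised at B3LYP-D3(BJ)/def2-SVP, comes to 37.0 kcal/mol at B3LYP-D3(BJ)/def2-SVP, 35.7 kcal/mol at B3LYP/6-31G(d), 36.8 kcal/mol at M06-2X/6-311+G(d,p), 36.3 kcal/mol at ωB97X-D/def2-TZVP and 33.0 kcal/mol at ωB97M-V/def2-TZVP. Against the geometry's own level, in electronic energy in the gas phase, the change from B3LYP-D3(BJ)/def2-SVP to B3LYP/6-31G(d)//B3LYP-D3(BJ)/def2-SVP lowers the barrier, counted from the reactant at its lowest located minimum, by 1.3 kcal/mol.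

Continuum solvent enters last. Going from the gas phase to a conductor-like polarizable continuum model of acetonitrile at B3LYP-D3(BJ)/def2-SVP, in electronic energy, raises the barrier, counted from the reactant at its lowest located minimum, by 1.2 kcal/mol. Going from the gas phase to the SMD (solvation model based on density) continuum model of toluene at B3LYP-D3(BJ)/def2-SVP, in electronic energy, moves the barrier, counted from the reactant at its lowest located minimum, by 0.4 kcal/mol, which counts as about the same.

The path has a reaction energy in electronic energy between the minima at the two ends of the path at ωB97M-V/def2-TZVP//B3LYP-D3(BJ)/def2-SVP in the gas phase that comes to -10.5 kcal/mol. The blind forecast of -18.0 kcal/mol for the reaction energy in electronic energy between the separate, relaxed molecules of the two sides at ωB97M-V/def2-TZVP//B3LYP-D3(BJ)/def2-SVP in the gas phase came out 7.8 kcal/mol too low.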